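`O=[S:1]1(=O)[CH2:3][CH:2]=[CH:5][C@@H:4]1C1CC1`

Two bonds break in this step, C3-S1 and C4-S1, and both of them end at S1. C3-C2 rises to a double bond, C5-C4 rises to a double bond, and C2-C5 drops to a single bond. No pair of atoms that stands apart in the reactant becomes bonded.

What do these changes do to the molecule? The reactant `O=[S:1]1(=O)[CH2:3][CH:2]=[CH:5][C@@H:4]1C1CC1` is a five-membered ring of S1, C3, C2, C5 and C4, with two oxygens on S1 and a cyclopropyl group on C4. The ring gives up S1 with its oxygens as `O=S=O`, and the four carbons C3, C2, C5 and C4 leave as the open chain `[CH2:3]=[CH:2]/[CH:5]=[CH:4]\C1CC1`, with the cyclopropyl group still on C4.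

Where do the structures of this step come from? The saddle point and the minima on both sides were optimised at B3LYP-D3(BJ)/def2-SVP, and every other level here is a single point on those geometries. The level is B3LYP-D3(BJ)/def2-SVP in the gas phase and the energies are given in electronic energy, unless something else is named; a barrier is counted from the reactant at its lowest located minimum.

What becomes of the barrier when the level changes and the structures stay? Which way does each change go, and by how much? Begin with the level that drops the dispersion term and keeps the basis set. Going from B3LYP-D3(BJ)/def2-SVP to B3LYP/def2-SVP//B3LYP-D3(BJ)/def2-SVP, in electronic energy in the gas phase, moves the barrier, counted from the reactant at its lowest located minimum, by 0.1 kcal/mol, which counts as about the same.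

What does a change of basis set alone do? Two other basis sets come in here, under the same name of functional and with the dispersion term kept. Going from B3LYP-D3(BJ)/def2-SVP to B3LYP-D3(BJ)/6-31G(d)//B3LYP-D3(BJ)/def2-SVP, in electronic energy in the gas phase, raises the barrier, counted from the reactant at its lowest located minimum, by 2.5 kcal/mol. Then comes the second of them: going from B3LYP-D3(BJ)/def2-SVP to B3LYP-D3(BJ)/def2-TZVP//B3LYP-D3(BJ)/def2-SVP, in electronic energy in the gas phase, raises the barrier, counted from the reactant at its lowest located minimum, by 4.8 kcal/mol.

What of the levels that change the functional and the basis set in one move? There are two of them. Going from B3LYP-D3(BJ)/def2-SVP to M06-2X/6-311+G(d,p)//B3LYP-D3(BJ)/def2-SVP, in electronic energy in the gas phase, raises the barrier, counted from the reactant at its lowest located minimum, by 8.6 kcal/mol. The last one remains: going from B3LYP-D3(BJ)/def2-SVP to PBE0-D3(BJ)/def2-TZVP//B3LYP-D3(BJ)/def2-SVP, in electronic energy in the gas phase, raises the barrier, counted from the reactant at its lowest located minimum, by 12.5 kcal/mol.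

How high does the barrier stand at each level, then? Keeping the structures of the saddle point and of the minima on both sides as B3LYP-D3(BJ)/def2-SVP gave them, the barrier in electronic energy above the reactant at its lowest located minimum in the gas phase is 21.5 kcal/mol at B3LYP-D3(BJ)/def2-SVP, 21.6 kcal/mol at B3LYP/def2-SVP, 24.0 kcal/mol at B3LYP-D3(BJ)/6-31G(d), 26.3 kcal/mol at B3LYP-D3(BJ)/def2-TZVP, 30.1 kcal/mol at M06-2X/6-311+G(d,p) and 34.0 kcal/mol at PBE0-D3(BJ)/def2-TZVP.

And what is the energy between the two sides of the step? Start with the level of the geometries, which has a 7.5 kcal/mol reaction energy in electronic energy between the separate, relaxed molecules of the two sides at B3LYP-D3(BJ)/def2-SVP in the gas phase. Next stands a -1.0 kcal/mol reaction energy in electronic energy between the separate, relaxed molecules of the two sides at B3LYP/def2-SVP//B3LYP-D3(BJ)/def2-SVP in the gas phase. The two other basis sets bring an 11.0 kcal/mol reaction energy in electronic energy between the separate, relaxed molecules of the two sides at B3LYP-D3(BJ)/6-31G(d)//B3LYP-D3(BJ)/def2-SVP in the gas phase and an 11.2 kcal/mol reaction energy in electronic energy between the separate, relaxed molecules of the two sides at B3LYP-D3(BJ)/def2-TZVP//B3LYP-D3(BJ)/def2-SVP in the gas phase. The remaining two levels give a 13.7 kcal/mol reaction energy in electronic energy between the separate, relaxed molecules of the two sides at M06-2X/6-311+G(d,p)//B3LYP-D3(BJ)/def2-SVP in the gas phase and a 23.1 kcal/mol reaction energy in electronic energy between the separate, relaxed molecules of the two sides at PBE0-D3(BJ)/def2-TZVP//B3LYP-D3(BJ)/def2-SVP in the gas phase.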